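Put yourself in the forecaster's seat, with two drawn molecules and nothing else. The forecaster pictured two hydrogens passing from one molecule to the other around a ring, in one motion. It reasoned that no charged intermediate would be needed along the way.

Let me fix the names so that you can follow: partner A is `C[NH:2][CH3:1]`, which bears C1, N2, H2 and H1, and partner B is `[CH2:4]=[CH:7]C`, which bears C4 and C7. Read the drawing with me. In partner A, H2 sits on N2 and H1 sits on C1, and C1 is bonded to N2. In partner B, C4 is the methylene end and C7 carries the methyl group. N2-H2 breaks and C1-H1 breaks. H2-C7 forms and H1-C4 forms. C1-N2 rises to a double bond, and C7-C4 drops to a single bond. The products are `C=NC` and `CCC`. Count the reacting atoms at the transition state and you have a ring of six.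

How hard would this be? The forecaster reasoned that saturating the alkene would release energy, and it thought that the price of the new carbon-nitrogen double bond would take back nearly all of it. The net change was expected to be close to thermoneutral. The forecaster argued that two sigma bonds would have to stretch at once, and it judged that the two methyl groups would give scant electronic help. It thought that the lone pair on nitrogen might ease the departure of the hydrogen on carbon somewhat. The barrier should still be a demanding one, in the forecaster's view.

And where along the way would the saddle point sit? The forecaster inferred that a nearly thermoneutral reaction with two coupled transfers should have its transition state about midway. The breaking bond from nitrogen to hydrogen was expected to be visibly stretched, and the forming bond from that hydrogen to the inner alkene carbon was expected to be still long.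

Now to the calculation, and we begin with geometry. Take H2, the hydrogen that leaves nitrogen. The optimised complex has an N2-H2 distance of 1.02 Å at the reactant end of the path, and the saddle point has an N2-H2 distance of 1.20 Å at the transition state. On this length, the forecast of 1.30 Å for N2-H2 is 0.10 Å longer than the calculated value and counts as a hit. What about the other side of the same hydrogen? There the optimised structure shows an H2-C7 distance of 1.46 Å. The forecast of 1.45 Å for H2-C7 is 0.01 Å shorter than the calculated value and counts as a hit. The second hydrogen, H1, deserves a look as well: the computed geometry has a C1-H1 distance of 1.45 Å and an H1-C4 distance of 1.32 Å.

Lengths are one way of asking how far a bond has come; bond orders are another. A word on terms: by bond order is meant the Wiberg bond order in the IAO basis, by charge the IAO charge, at B3LYP-D3(BJ)/def2-SVP. For the hydrogen on nitrogen, N2-H2 has covered 38% of the way to its product bond order at the transition state, and H2-C7 has covered 37% of the way to its product bond order. For the hydrogen on carbon, C1-H1 has covered 57% of the way to its product bond order, and H1-C4 has covered 56% of the way to its product bond order. Over the whole set, the four forming and breaking bonds have made 47% of their change in bond order on average. The calculation also assigns a synchronicity of 0.87 at the transition state. As to the place of the saddle point, the blind forecast that the transition state would be central holds: the transition state is central.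

That leaves the energies. You need the convention before any of them: unless something else is named, an energy here is an electronic energy at M06-2X/def2-TZVP on geometries from B3LYP-D3(BJ)/def2-SVP in the gas phase, and a barrier is counted from the complex of the two partners. Across the reaction, the calculation arrives at a reaction energy in electronic energy between the minima at the two ends of the path at M06-2X/def2-TZVP//B3LYP-D3(BJ)/def2-SVP in the gas phase that comes to -5.2 kcal/mol. At this level, that is further downhill than the nearly thermoneutral change that the forecaster expected. How high is the climb? It depends on the method you ask. One answer is a barrier of 39.5 kcal/mol in electronic energy above the complex of the two partners at B3LYP-D3(BJ)/def2-SVP in the gas phase. Another is a barrier of 48.3 kcal/mol in electronic energy above the complex of the two partners at ωB97M-V/def2-TZVP//B3LYP-D3(BJ)/def2-SVP in the gas phase. The one we keep as our reference is a barrier of 47.2 kcal/mol in electronic energy above the complex of the two partners at M06-2X/def2-TZVP//B3LYP-D3(BJ)/def2-SVP in the gas phase. Against that value, the blind forecast of 44.0 kcal/mol for the barrier in electronic energy above the complex of the two partners at M06-2X/def2-TZVP//B3LYP-D3(BJ)/def2-SVP in the gas phase lies 3.2 kcal/mol under the calculated value.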